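We have three drawn bonds to deal with in `CCC[C:3]1([N+:1](=[O:4])[O-:7])CCCC[CH2:6]1>>CCC[C:3]1=[CH:6]CCCC1.[N:1](=[O:4])[OH:7]`: H6-O7 forms, H6-C6 breaks and C3-N1 breaks. Let us read the left side slowly. C3 belongs to a six-membered ring, and it carries the propyl chain and the nitro group, which is attached through N1. C6 is the ring neighbour of C3 and holds H6. O7 is bonded to N1. So the hydrogen passes from a ring carbon to an oxygen of the nitro group, and the ring keeps its six atoms. On the right side, C6-C3 rises to a double bond in `CCC[C:3]1=[CH:6]CCCC1`, and the former H6 stands on O7 in `O=NO`.

The step drawn here, read from left to right, is a five-centre loss of nitrous acid from a nitroalkane.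

The saddle point and the minima on both sides are optimised at B3LYP-D3(BJ)/def2-SVP, and every other level we come to is a single point on those structures. How high does the saddle point stand? What reaction energy lies between the two sides? And how far do those two numbers differ from level to level?

For what comes now, unless something else is named, barriers are counted from the reactant at its lowest located minimum and given in electronic energy, in the gas phase, at B3LYP-D3(BJ)/def2-SVP. The saddle point of this step gives a barrier that comes to 45.1 kcal/mol above the reactant at its lowest located minimum, in electronic energy at B3LYP-D3(BJ)/def2-SVP in the gas phase. The two ends of the step come with a reaction energy of 26.8 kcal/mol between the separate, relaxed molecules of the two sides, in electronic energy at B3LYP-D3(BJ)/def2-SVP in the gas phase.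

Now we stay on these structures and begin with the name that keeps its first part and changes its basis set. The single point there yields a barrier that comes to 46.1 kcal/mol above the reactant at its lowest located minimum, in electronic energy at B3LYP-D3(BJ)/6-31G(d)//B3LYP-D3(BJ)/def2-SVP in the gas phase. For the two ends we write down a reaction energy of 26.1 kcal/mol between the separate, relaxed molecules of the two sides, in electronic energy at B3LYP-D3(BJ)/6-31G(d)//B3LYP-D3(BJ)/def2-SVP in the gas phase. Going from B3LYP-D3(BJ)/def2-SVP to B3LYP-D3(BJ)/6-31G(d)//B3LYP-D3(BJ)/def2-SVP, in electronic energy in the gas phase, moves the barrier, counted from the reactant at its lowest located minimum, by 1.0 kcal/mol: the two values count as about the same.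

Then we turn to a name with both parts changed. This single point brings a barrier that comes to 45.2 kcal/mol above the reactant at its lowest located minimum, in electronic energy at PBE0-D3(BJ)/def2-TZVP//B3LYP-D3(BJ)/def2-SVP in the gas phase. For the two ends we write down a reaction energy of 24.2 kcal/mol between the separate, relaxed molecules of the two sides, in electronic energy at PBE0-D3(BJ)/def2-TZVP//B3LYP-D3(BJ)/def2-SVP in the gas phase. Going from B3LYP-D3(BJ)/def2-SVP to PBE0-D3(BJ)/def2-TZVP//B3LYP-D3(BJ)/def2-SVP, in electronic energy in the gas phase, moves the barrier, counted from the reactant at its lowest located minimum, by 0.1 kcal/mol: the two values count as about the same.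

One name remains on our board, again with both parts changed. Its single point brings a barrier that comes to 49.3 kcal/mol above the reactant at its lowest located minimum, in electronic energy at M06-2X/6-311+G(d,p)//B3LYP-D3(BJ)/def2-SVP in the gas phase. The two ends come with a reaction energy of 24.0 kcal/mol between the separate, relaxed molecules of the two sides, in electronic energy at M06-2X/6-311+G(d,p)//B3LYP-D3(BJ)/def2-SVP in the gas phase. Going from B3LYP-D3(BJ)/def2-SVP to M06-2X/6-311+G(d,p)//B3LYP-D3(BJ)/def2-SVP, in electronic energy in the gas phase, raises the barrier, counted from the reactant at its lowest located minimum, by 4.2 kcal/mol.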